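`C[CH:6]=[CH2:4].C[CH2:8][CH:1](CO)[OH:7]`

The ring of atoms in which the bonds change holds six atoms at the saddle point, C4, H7, O7, C1, C8 and C6, in this reaction: `C[CH:6]=[CH2:4].C[CH2:8][CH:1](CO)[OH:7]>>OC[CH:1]=[O:7].C[CH:6]([CH3:4])[CH2:8]C`. Sorted by what happens to the bonds, this step stands with steps that start from two molecules, from a public data set, recomputed at one level, in which likewise a carbon-carbon bond forms, a carbon-hydrogen bond forms, a carbon-carbon bond breaks, a hydrogen-oxygen bond breaks, a carbon-oxygen single bond becomes a double bond and a carbon-carbon double bond becomes a single bond. The sorting looks at the changing bonds and at which of them share an atom, at nothing beyond in the molecules; the members hold up to 10 non-hydrogen atoms.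

One molecule is propene. Its double bond joins C6, which bears the methyl group and one hydrogen, to C4, the methylene end with two hydrogens. The other molecule is a diol on a chain of four carbons, with its two hydroxyl groups on neighbouring carbons. C1 is the secondary carbinol carbon: it bears one hydrogen, the hydroxyl oxygen O7, a hydroxymethyl group and C8. C8 is the methylene carbon of the ethyl group, and it carries the terminal methyl group. H7 is the hydroxyl hydrogen on O7. H7-O7 breaks and C4-H7 forms. C8-C1 breaks and C6-C8 forms. C1-O7 rises to a double bond, and C6-C4 drops to a single bond. Two molecules come out of the step. One is glycolaldehyde, in which C1 now bears the aldehyde oxygen O7, one hydrogen and the hydroxymethyl group. The other is isopentane: the new C6-C8 bond puts the ethyl group on C6, and C4 is now a methyl group with the former H7 among its hydrogens.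

In this class two molecules meet at the saddle point; level, geometries and harmonic frequencies: B3LYP-D3(BJ)/def2-SVP; ideal gases, 298.15 K, 1 atm each; barriers count from the separated molecules. A Gibbs free energy of activation adds to the electronic barrier the changes in zero-point energy, thermal enthalpy and, times minus the temperature, entropy. This step's barrier is 78.2 kcal/mol in electronic energy and 86.8 kcal/mol in free energy: a correction of +8.6 kcal/mol. By itself the entropy term is +12.1 kcal/mol: two molecules that moved freely are one unit at the saddle point, and that motion is now vibration. Among 67 steps of this class the correction runs from +7.6 kcal/mol to +10.8 kcal/mol in four cases of five, with +9.3 kcal/mol as its median; the step told here lies inside that range. A margin of 1.7 kcal/mol around the electronic barrier plus 9.3 kcal/mol took in at least four in five of these steps: keep it for a further step. Tried on this step: 78.2 kcal/mol and 9.3 kcal/mol add up to 87.5 kcal/mol; the calculation gives 86.8 kcal/mol: 0.7 kcal/mol off, inside the margin. B3LYP-D3(BJ)/def2-SVP puts this step's electronic barrier too low: on the same geometries ωB97M-V/def2-TZVP gives 90.1 kcal/mol.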